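The forecaster saw the structures, the bonds that change, the level, the medium and what was asked, and it saw no number from the calculation. The step as drawn is `[C@H]1([C@@H:3]([C@@H:2]([O:7][C:4](C)=[O:8])[C@H]([C@H](Oc2c(c(O)c3c(C[C@H](CC/C=C/C)OC3=O)c2)OC)O1)O)OC)CO>>c1(c(O)c2c(cc1O[C@@H]1O[C@H](CO)[C:3](=[CH:2][C@H]1O)OC)C[C@H](CC/C=C/C)OC2=O)OC.[OH:8][C:4](=[O:7])C`. The reaction is a loss of acetic acid from an acetate.

In the reactant C2 carries the acetate through O7, and O8 is the carbonyl oxygen of that group. C3, the ring neighbour of C2, carries the methoxy group and H3. Between the two sides O8-H3 forms, C2-O7 breaks and C3-H3 breaks. C4-O8 falls to a single bond, O7-C4 becomes double and C3-C2 becomes double. In the product the methoxy group stands on the new double bond, and the ring has lost its acetate.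

The forecaster pictured O8 reaching across to take H3 from C3. It reasoned that C2-O7 would stretch strongly at the saddle point. C2 should then carry cationic character and the acetate anionic character. The forecaster argued that several influences would pull in opposing directions on the barrier. The two oxygen-bearing carbons beside C2 should disfavour that positive charge by inductive withdrawal. The methoxy group on C3 should make H3 slightly more acidic. It should also give a conjugated enol ether product, which would help a little. The ring would resist planarising as well. The forecaster concluded that the barrier would lie slightly above that of a simple secondary acetate. For the transition state it expected H3 to sit almost central between carbon and oxygen. The polarised acetate should drive the transfer, so C3-H3 should be clearly stretched. O8-H3 should be similar or slightly longer.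

Both energies and geometries were taken from OrbMol v2 (a neural network potential). The potential mimics ωB97M-V/def2-TZVPD. Every electronic energy includes a correction from a small network taught on similar steps at the potential's target DFT level. Counting starts at the reactant-side minimum, with gas-phase electronic energy.

The computation yields a 56.1 kcal/mol barrier for this step. The blind guess of 47.0 kcal/mol for the barrier ended up 9.1 kcal/mol too low. The same step has an energy of reaction of 9.1 kcal/mol between the path's two minima, the products staying together as one complex. A single initial conformer stands behind the barrier.

Wiberg bond orders were computed with GFN2-xTB. Turning to the bond at C2, the optimised structures have a C2-O7 length of 1.45 Å at the reactant end of the path and a C2-O7 distance of 1.93 Å in the transition structure. The saddle point also shows a C2-O7 bond order of 0.36 and a C3-C2 bond order of 1.33. Around C4, the acetate carbon, the same structure has an O7-C4 bond order of 1.49 and a C4-O8 bond order of 1.38.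

On the carbon side of H3, the calculated geometry has C3-H3 at 1.09 Å at the path's start. Next comes a C3-H3 bond order of 0.39 at the transition state, with C3-H3 measuring 1.39 Å at the transition state. The forecast of 1.29 Å for C3-H3 came out 0.10 Å too short.

On the oxygen side of H3, the computed geometry shows O8-H3 measuring 0.98 Å at the path's product end. Then come an O8-H3 bond order of 0.43 at the saddle and an O8-H3 distance of 1.24 Å at the saddle. The forecast of 1.32 Å for O8-H3 turned out 0.08 Å too long. The electronic energies contain no zero-point energy, and a hydrogen moves in this step. A hydrogen bond that is not drawn joins a hydroxyl hydrogen to O8 at the start.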